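`CC/[N:8]=[C:1](\C)[O:7][C:5](=O)C#N>>CC[N:8]([C:1](C)=[O:7])[C:5](=O)C#N`

`CCC[C:5](=O)[O:7]/[C:1](C)=[N:8]/CC>>CCC[C:5](=O)[N:8](CC)[C:1](C)=[O:7]`

The two reactions shown share their class: either one, taken from left to right as drawn, is a Mumm rearrangement.

The cyano member and the propyl member share four labelled atoms, C1, O7, C5 and N8, and each has a single molecule on either side. On the left-hand side, N8 carries an ethyl group and is doubly bonded to C1; C1 also carries a methyl group and O7; O7 links C1 to C5, a carbonyl carbon. On the right-hand side, N8 is bonded to three carbons: that of the ethyl group, C1 and C5. There, C1 carries the methyl group and is doubly bonded to O7, and O7 has no bond to C5. N8-C5 forms and is present on the right-hand side alone, while O7-C5 breaks. C1-O7 rises to a double bond, and C1-N8 drops to a single bond. The one group that is changed stands on C5: a cyano group in the cyano member, a propyl group in the propyl member. On either side it sits on an atom whose bonds change, and the carbon through which it is attached lies two bonds from O7 on the left-hand side and two bonds from N8 on the right-hand side.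

What is compared throughout is the electronic reaction energy at B3LYP-D3(BJ)/def2-SVP; a difference of 1.0 kcal/mol or less is too close to call; above that, the lower reaction energy is the more negative or less positive one; reactants and products keep their gas-phase structures, and the solvent model is applied to these in a single-point calculation; for both members the reaction energy is taken between the reactant and the product, each at its lowest located minimum, right-hand side less left-hand side.

The cyano member's reaction energy in the gas phase amounts to -22.9 kcal/mol, the propyl member's to -18.9 kcal/mol; the two differ by 4.0 kcal/mol, with the cyano member the lower.

In a conductor-like polarizable continuum model of toluene, -23.1 kcal/mol is computed as the reaction energy of the cyano member, -19.0 kcal/mol as that of the propyl member, so that the cyano member lies 4.1 kcal/mol lower.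

The difference, the propyl member's reaction energy less the cyano member's, is what a formal exchange would cost or give: the propyl member's reaction forwards together with the cyano member's backwards.

Putting the conductor-like model of toluene in place of the gas phase shifts the cyano member's reaction energy by -0.2 kcal/mol and the propyl member's by -0.1 kcal/mol; that takes the difference from +4.0 kcal/mol to +4.1 kcal/mol: a change of 0.1 kcal/mol.

The count for this class covers 141 pairs built from 117 reactions: a pair's difference changes by a median of 0.3 kcal/mol, against 0.5 kcal/mol for a reaction energy alone, both as sizes; in eight pairs out of ten the change is 0.6 kcal/mol or less; a lower member can be named in the gas phase in 100 pairs: in the conductor-like model of toluene the same member is lower in 97, the other in none, and the call is too close in 3; this pair is one of the pairs counted for the class.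

For a pair of the class that was not counted, take the difference in the conductor-like model of toluene to be its value in the gas phase: within 0.6 kcal/mol of that value eight times out of ten; in 97 of the 100 ranked pairs the lower member stays the same; a difference changes by 0.3 kcal/mol in the median, a reaction energy on its own shifts by 0.5 kcal/mol: more, though not twice as much; agreement between the two settings is counted; the accuracy of the continuum model is a separate matter.

The rule, applied to this pair, misses by 0.1 kcal/mol, within the 0.6 kcal/mol allowed; the ranking is the same both times: the cyano member lies lower in the gas phase and in the conductor-like model of toluene.

How often such an estimate holds was counted on some computed cases of the class; for further cases it may hold less often.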